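In `C[O:6][C@@:7](C)(O)/[N:1]=[C:9](/C)O>>C[O:6][C@:9](C)(O)/[N:1]=[C:7](/C)O`, the bond to make is C9-O6 and the bond to break is C7-O6. Steps of two public data sets, computed anew, with the same pattern of forming, breaking and order-changing bonds between the same elements make up its class. Read the reactant along its chain of C7, N1 and C9. C7 is a saturated carbon and a stereocentre, with four single bonds: to N1, to the methoxy oxygen O6, to a hydroxyl oxygen and to a methyl carbon. N1 carries no hydrogen; a single bond joins it to C7 and a double bond joins it to C9. C9 has that double bond, a methyl group and a hydroxyl group. The whole molecule is neutral, with no formal charge on any atom, and the product is drawn neutral as well. O6 keeps its own methyl group through the step, and it is the one atom that changes its heavy-atom partner outright. Each hydroxyl group stays on its carbon, and no hydrogen changes place. C7 and C9 are both bonded to N1, so O6 passes between two carbons joined through N1. At the saddle point O6, C7, N1 and C9 form a ring of four atoms. C9-N1 drops to a single bond and C7-N1 rises to a double bond. New in the product are the C9-O6 bond and the double bond at C7: C9 now bears the methoxy group, a hydroxyl group, a methyl group and N1, and C7 bears a hydroxyl group, a methyl group and the double bond to N1. Written without labels, the two structures differ only in the chirality mark at the saturated carbon, so the product is the mirror image of the reactant. On geometries from B3LYP-D3(BJ)/def2-SVP throughout: electronic energies in the gas phase, with barriers from the minimum at the reactant end of the path. Between M06-2X/def2-TZVP and ωB97M-V/def2-TZVP this step's barrier moves by -4.6 kcal/mol: from 52.7 kcal/mol to 48.1 kcal/mol. In its class, 72 steps computed alike, the same change comes to -3.7 kcal/mol in the median and to between -4.5 kcal/mol and -2.5 kcal/mol in eight of ten: this step lies under the lower end of that span. The barrier at M06-2X/def2-TZVP with the class's median added came within 1.2 kcal/mol of the barrier at ωB97M-V/def2-TZVP in eight of ten or more of these steps: allow for as much on a next step of the class. This step's own sum, 49.0 kcal/mol, misses its barrier at ωB97M-V/def2-TZVP by 0.9 kcal/mol: within the allowance; the allowance is the longer of the span's two sides, so a step beyond the span's nearer end can still lie within the allowance; taken as it is, the barrier at M06-2X/def2-TZVP misses that at ωB97M-V/def2-TZVP by 4.6 kcal/mol; this step is one of the 72 steps counted.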